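Bonds to make in `Fc1c(F)c(F)c([C:4]#[N+:8][S-:5])c(F)c1F.C[C:2]#[C:1]CO>>C[c:2]1[c:4](-c2c(F)c(F)c(F)c(F)c2F)[n:8][s:5][c:1]1CO`: C4-C2 and S5-C1, two new ones, and no bond breaks outright. On the left, C4 carries the pentafluorophenyl ring and is triple-bonded to N8, and N8 carries S5. In the other partner, C2 bears the methyl group and C1 the hydroxymethyl group, with a triple bond between them. C4-N8 and C2-C1 both end up as ring bonds on the right. The product has a five-membered ring.

As drawn, from left to right, this step is a 1,3-dipolar cycloaddition of a nitrile sulfide to an alkyne.

Open questions for later me: how high is the saddle point, counted from where, and what happens to that number across the levels on these same geometries?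

A convention comes before any number: unless something else is named, an energy here is an electronic energy at ωB97M-V/def2-TZVP on geometries from B3LYP-D3(BJ)/def2-SVP in the gas phase, and a barrier is counted from the separated molecules. On that footing, the calculation gives a barrier in electronic energy above the separated molecules at ωB97M-V/def2-TZVP//B3LYP-D3(BJ)/def2-SVP in the gas phase that comes to 10.6 kcal/mol.

The same saddle point also has a barrier in electronic energy above the complex of the two partners at ωB97M-V/def2-TZVP//B3LYP-D3(BJ)/def2-SVP in the gas phase that comes to 19.5 kcal/mol.

How far apart do the two zeros lie on the level that supplied the geometries?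

Counted from the complex of the two partners the barrier in electronic energy at B3LYP-D3(BJ)/def2-SVP in the gas phase is 11.6 kcal/mol higher than counted from the separated molecules. One caution: in a basis of this size each partner borrows the other's basis functions once the two are close, which lowers the complex and the transition state by a few kcal/mol against the separated molecules (basis-set superposition).

Next question: keep every structure fixed and swap only the method and basis. What happens to the count from the separated molecules?

Side by side, with the saddle point and the minima on both sides kept as optimised at B3LYP-D3(BJ)/def2-SVP, the barrier in electronic energy above the separated molecules in the gas phase comes to 6.3 kcal/mol at B3LYP-D3(BJ)/def2-SVP, 10.1 kcal/mol at ωB97X-D/def2-SVP, 13.9 kcal/mol at ωB97X-D/def2-TZVP and 10.6 kcal/mol at ωB97M-V/def2-TZVP.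

What does each of the two middle entries add, measured against the level of the geometries? Taking the first of them, set against B3LYP-D3(BJ)/def2-SVP, ωB97X-D/def2-SVP//B3LYP-D3(BJ)/def2-SVP raises the barrier, counted from the separated molecules, by 3.8 kcal/mol, both in electronic energy in the gas phase. For the second, set against B3LYP-D3(BJ)/def2-SVP, ωB97X-D/def2-TZVP//B3LYP-D3(BJ)/def2-SVP raises the barrier, counted from the separated molecules, by 7.6 kcal/mol, both in electronic energy in the gas phase.

Last question: where does the step lead once the ring is closed?

The path has a reaction energy in electronic energy between the minima at the two ends of the path at B3LYP-D3(BJ)/def2-SVP in the gas phase that comes to -68.0 kcal/mol.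

The step has a reaction energy in electronic energy between the minima at the two ends of the path at ωB97M-V/def2-TZVP//B3LYP-D3(BJ)/def2-SVP in the gas phase that comes to -79.4 kcal/mol.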